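I start from the drawing: `C[C:9]([CH3:1])=[CH:5][C-:10](C)[N+:6]#[C:3]C(F)F>>C[C:9](=[CH2:1])/[CH:5]=[C:10](C)\[N:6]=[CH:3]\C(F)F`. H1-C1 has to break and H1-C3 has to form. The step drawn here, read from left to right, is a [1,6] shift of hydrogen from a methyl group, cis to the dipole on the far carbon of the vinyl group, to the nitrile carbon of a C-vinyl nitrile ylide, giving a 2-azatriene.

I read the atoms off one by one. C1 is a methyl carbon on C9, and C9 carries a second methyl group. C9 is doubly bonded to C5, a carbon with one hydrogen. C5 is joined to C10. C10 bears a methyl group and the formal negative charge. N6 holds the formal positive charge and a triple bond to C3. C3 carries the difluoromethyl group. Four atoms stand between C1 and C3: C9, C5, C10 and N6.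

The rest of the chain has to change as well. C1-C9 rises to a double bond. C5-C10 rises to a double bond. C9-C5 drops to a single bond. In the product, C3 has a double bond to nitrogen and carries the former H1, and both formal charges are gone.

I will need bond orders and charges, and I fix their meaning now. By bond order is meant the Wiberg bond order in the IAO basis, by charge the IAO charge, at B3LYP-D3(BJ)/def2-SVP.

Now my questions. How long are the two bonds to H1 at the saddle point? How far has each one come? Does the chain change in the same stretch of the path?

I take the distances. The path opens with an H1-C1 distance of 1.10 Å at the reactant end of the path and closes with an H1-C3 distance of 1.10 Å at the product end of the path. The saddle point has 1.42 Å for H1-C3 and 1.30 Å for H1-C1 at the transition state.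

Next, the bond orders around H1. The same structure has an H1-C3 bond order of 0.39 and an H1-C1 bond order of 0.53. H1-C3 has covered 43% of the way to its product bond order, and H1-C1 has covered 44% of the way to its product bond order. H1-C1 and H1-C3 are about equally far along at the transition state. This is a central transition state.

I move out along the chain. The saddle point has a C1-C9 bond order of 1.24 at the transition state, a C5-C10 bond order of 1.26 and a C9-C5 bond order of 1.53. C10-N6 is drawn single on both sides, and I check it too. The calculation has a C10-N6 bond order of 1.42. Along the path the bonds change in one stage.

What does H1 carry on its way across? The reactant end has a charge of 0.15 e on H1 at the reactant end of the path, and the saddle point has a charge of 0.13 e on H1 at the transition state.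

And what is the motion at the top? The optimised saddle point has a single imaginary frequency of 1057i cm-1. H1-C3 makes up 53% of the stretching of the two forming and breaking bonds in the imaginary mode, and H1-C1 makes up 47% of the stretching of the two forming and breaking bonds in the imaginary mode.

Only now do I ask for energies. Energies are given in electronic energy at ωB97M-V/def2-TZVP//B3LYP-D3(BJ)/def2-SVP in the gas phase and a barrier is counted from the reactant at its lowest located minimum, unless something else is named. How high is the climb? The calculation gives a barrier that comes to 15.9 kcal/mol above the reactant at its lowest located minimum, in electronic energy at ωB97M-V/def2-TZVP//B3LYP-D3(BJ)/def2-SVP in the gas phase.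

I keep the barrier in view and change the medium once. Going from the gas phase to the SMD (solvation model based on density) continuum model of acetonitrile at B3LYP-D3(BJ)/def2-SVP, in electronic energy, raises the barrier, counted from the reactant at its lowest located minimum, by 2.5 kcal/mol.

Where does the step end? For the whole step I have a reaction energy that comes to -25.6 kcal/mol between the reactant and the product, each at its lowest located minimum, in electronic energy at ωB97M-V/def2-TZVP//B3LYP-D3(BJ)/def2-SVP in the gas phase.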